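Read from the drawn structures, the two reactants `C[c:7]1o[nH:8][c:6](=[O:5])[c:4]1C` and `C[c:4]1[c:7](N)o[nH:8][c:6]1=[O:5]` are the same five-membered ring with one group exchanged. C7 is bonded to the ring oxygen and to C4, and it carries a methyl group in one member and an amino group in the other. C4 carries a methyl group in both, and C6 carries the carbonyl oxygen O5. The labelled reaction of the methyl member is `C[c:7]1o[nH:8][c:6](=[O:5])[c:4]1C>>C[C@@:7]1([C:4](C)=[C:6]=[O:5])O[NH:8]1`. N8-C7 forms and N8-C6 breaks, and the four reacting atoms N8, C7, C4 and C6 make up a four-membered ring at the transition state. The product holds a three-membered ring of C7, N8 and the ring oxygen, beside a ketene unit built from C4, C6 and O5. The varied group thus sits directly on an atom that receives a new bond.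

The forecaster reasoned that electron density would be pushed from C7 toward C6 as the ring opens, and that C7 would briefly carry cationic character. It reasoned that a methyl group would give such a centre only mild support. An amino group was expected to share its lone pair with C7 directly. The forecaster thought that the amino group would also stabilise the reactant, and that this would consume part of the advantage. It expected the effect at the transition state to outweigh the effect on the ground state, and it expected a moderate margin.

For the energies, barriers are counted from the minimum at the reactant end of the path; unless something else is named they are given in electronic energy, in the gas phase, at ωB97M-V/def2-TZVP//B3LYP-D3(BJ)/def2-SVP. On the order of the two barriers: the blind forecast that the amino member would have the lower barrier holds: the barrier in electronic energy above the minimum at the reactant end of the path at ωB97M-V/def2-TZVP//B3LYP-D3(BJ)/def2-SVP in the gas phase for the amino member, 69.5 kcal/mol, is lower than that for the methyl member, 84.2 kcal/mol. For the distance between the two members the calculation gives that the barrier in electronic energy above the minimum at the reactant end of the path at ωB97M-V/def2-TZVP//B3LYP-D3(BJ)/def2-SVP in the gas phase of the amino member lies 14.7 kcal/mol below that of the methyl member. On the size of that distance: the blind forecast of 3.0 kcal/mol for the gap by which the amino member would lie below the other, both barriers taken in electronic energy above the minimum at the reactant end of the path at ωB97M-V/def2-TZVP//B3LYP-D3(BJ)/def2-SVP in the gas phase, came out 11.7 kcal/mol too small.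

The transition states are then taken one quantity at a time; bond orders are Wiberg bond orders in the IAO basis and charges are IAO charges, at B3LYP-D3(BJ)/def2-SVP. The group stands on C7. There the calculation gives that the charge on C7 at the transition state of the methyl member, 0.38 e, is more negative than that at the transition state of the amino member, 0.43 e. The migrating nitrogen is the partner of C7 in the new bond, and here the charge on N8 at the transition state of the amino member, -0.38 e, is more negative than that at the transition state of the methyl member, -0.21 e. On C6, the atom that N8 leaves, the calculation finds a charge of 0.42 e on C6 at the transition state of the methyl member and a charge of 0.44 e on C6 at the transition state of the amino member. As to the two bonds of N8, N8-C6 is further along than N8-C7 at the transition state of the amino member. On how evenly the bonds change, the synchronicity at the transition state of the amino member, 0.75, is smaller than that at the transition state of the methyl member, 0.87. As to position along the path, the transition state is central in both members. At the end of the step, the reaction energy in electronic energy between the minima at the two ends of the path at ωB97M-V/def2-TZVP//B3LYP-D3(BJ)/def2-SVP in the gas phase for the methyl member, 44.4 kcal/mol, is lower than that for the amino member, 45.7 kcal/mol. How far have the forming and breaking bonds come at each transition state? In this pair the lower barrier in electronic energy above the minimum at the reactant end of the path at ωB97M-V/def2-TZVP//B3LYP-D3(BJ)/def2-SVP in the gas phase goes with the larger mean share of their change in bond order that the two forming and breaking bonds have made at the transition state.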